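What does "the barrier" mean for the step `O=C(c1c[cH:3][cH:1][cH:5][c:4]1[O:8][CH2:10][CH:6]=[CH2:9])C(F)(F)F>>O=C(C1=C[CH:3]=[CH:1][C@@H:5]([CH2:9][CH:6]=[CH2:10])[C:4]1=[O:8])C(F)(F)F`, where one saddle point can be quoted as several numbers?

The bond C5-C9 has to form and the bond O8-C10 has to break. In the reactant, O8 links the carbon ring at C4 to the allyl chain, with C10 as the methylene end bound to O8, C6 in the middle and C9 as the free end. C5 is the ring neighbour of C4 that bears a hydrogen. The other ring neighbour of C4 carries the carbonyl group with its trifluoromethyl group. In the product, C5 carries the allyl chain, joined through C9, and still bears its hydrogen. C4-O8 rises to a double bond, C10-C6 rises to a double bond and C6-C9 drops to a single bond. Inside the ring, C5-C4 and C5-C1 drop to single bonds and C1-C3 rises to a double bond. As drawn, from left to right, this step is a Claisen-type [3,3]-sigmatropic rearrangement of an allyl vinyl or allyl aryl ether, sulfide or amine. At the saddle point, six of the eight labelled atoms form a ring in the shape of a boat, and a bond that changes lies outside it.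

Three things are open. From which point is the climb counted? How far does the number move when the energy is taken at other levels on the same structures? What does a continuum around the molecule do to it?

For the answer, the level is ωB97M-V/def2-TZVP//B3LYP-D3(BJ)/def2-SVP in the gas phase, the energies are given in electronic energy and a barrier is counted from the reactant at its lowest located minimum, unless something else is named. The step has a barrier of 43.5 kcal/mol above the reactant at its lowest located minimum, in electronic energy at ωB97M-V/def2-TZVP//B3LYP-D3(BJ)/def2-SVP in the gas phase.

One molecule reacts here, so there are no two partners and no complex to count from. The minimum at the reactant end of the path is a starting point of its own, and counting from it yields a barrier of 43.5 kcal/mol above the minimum at the reactant end of the path, in electronic energy at ωB97M-V/def2-TZVP//B3LYP-D3(BJ)/def2-SVP in the gas phase.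

Now the level, with the structures left as they are. One set of structures, the saddle point and the minima on both sides as optimised at B3LYP-D3(BJ)/def2-SVP, gives a barrier in electronic energy above the reactant at its lowest located minimum in the gas phase of 35.8 kcal/mol at B3LYP-D3(BJ)/def2-SVP, 34.4 kcal/mol at B3LYP-D3(BJ)/def2-TZVP, 42.0 kcal/mol at ωB97X-D/6-311+G(d,p), 44.6 kcal/mol at ωB97X-D/def2-SVP and 43.5 kcal/mol at ωB97M-V/def2-TZVP. Each of these numbers can also be set against the one from the level of the geometries. In turn, with B3LYP-D3(BJ)/def2-SVP as the reference, B3LYP-D3(BJ)/def2-TZVP//B3LYP-D3(BJ)/def2-SVP gives a barrier, counted from the reactant at its lowest located minimum, that is 1.4 kcal/mol lower, in electronic energy in the gas phase. Next, with B3LYP-D3(BJ)/def2-SVP as the reference, ωB97X-D/def2-SVP//B3LYP-D3(BJ)/def2-SVP gives a barrier, counted from the reactant at its lowest located minimum, that is 8.8 kcal/mol higher, in electronic energy in the gas phase. Last, with B3LYP-D3(BJ)/def2-SVP as the reference, ωB97X-D/6-311+G(d,p)//B3LYP-D3(BJ)/def2-SVP gives a barrier, counted from the reactant at its lowest located minimum, that is 6.2 kcal/mol higher, in electronic energy in the gas phase.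

What remains is the continuum. For one medium, at B3LYP-D3(BJ)/def2-SVP, in electronic energy, a conductor-like polarizable continuum model of acetonitrile in place of the gas phase lowers the barrier, counted from the reactant at its lowest located minimum, by 2.5 kcal/mol, and at B3LYP-D3(BJ)/def2-SVP, in electronic energy, the SMD (solvation model based on density) continuum model of acetonitrile in place of the gas phase lowers the barrier, counted from the reactant at its lowest located minimum, by 2.1 kcal/mol. For a second medium, at B3LYP-D3(BJ)/def2-SVP, in electronic energy, a conductor-like polarizable continuum model of toluene in place of the gas phase lowers the barrier, counted from the reactant at its lowest located minimum, by 1.3 kcal/mol, and at B3LYP-D3(BJ)/def2-SVP, in electronic energy, the SMD (solvation model based on density) continuum model of toluene in place of the gas phase moves the barrier, counted from the reactant at its lowest located minimum, by 1.0 kcal/mol: the two values count as about the same.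

The step ends with a reaction energy of 12.7 kcal/mol between the minima at the two ends of the path, in electronic energy at B3LYP-D3(BJ)/def2-SVP in the gas phase. The path has a reaction energy of 10.7 kcal/mol between the minima at the two ends of the path, in electronic energy at ωB97M-V/def2-TZVP//B3LYP-D3(BJ)/def2-SVP in the gas phase.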